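Drawn from left to right, the reaction is `[CH:2](=[CH:8]\C(Nc1ccc(C)cc1)=O)/c1ccccc1[N+](=O)[O-].[cH:4]1o[cH:5][cH:6][cH:3]1>>c1cccc(c1[C@H:2]1[C@@H:8]([C@@H:5]2[CH:6]=[CH:3][C@H:4]1O2)C(Nc1ccc(cc1)C)=O)[N+](=O)[O-]`.

In the substrate, C8 and C2 are the two alkene carbons: C8 bears the amide carbonyl and C2 bears the ortho-nitrophenyl ring. In the furan, C4 and C5 are the ring carbons bonded to oxygen, and C3 and C6 lie between them. The new bonds are C2-C4 and C8-C5. In the product the oxygen bridges C4 and C5, and C3-C6 becomes double, while C8-C2, C4-C3 and C6-C5 become single.

Read left to right, the step is a Diels-Alder reaction.

How high should the barrier be? The forecaster was shown the drawings, the changing bonds, the method and what was asked, and no number. The forecaster thought the furan would be a poor diene because the reaction would give up the stabilization of its ring. It judged that the alkene would be only moderately activated because the amide would be a weak acceptor. It thought that contacts between the partners would be partly lost at the saddle point and that this loss would raise the barrier further. The forecaster expected the barrier to lie above what a strongly activated dienophile would need.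

Which new bond should be shorter at the transition state? The forecaster reasoned that the nitroaryl group would be the stronger acceptor and that it would make C8 electrophilic by stabilizing negative charge at C2. It expected approach to C2 to be harder with the ortho-substituted ring on that carbon. The forecaster concluded that C8-C5 should be the shorter of the new bonds and that C2-C4 should be clearly longer.

A neural network potential named OrbMol v2 supplied the energies and coordinates. The potential aims to copy ωB97M-V/def2-TZVPD. A small network trained on like steps at the potential's target DFT level corrected geometries and energies alike. Throughout, barriers are counted from the partners' complex, as gas-phase electronic energy.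

How high does the barrier lie? The computation gives a 24.7 kcal/mol barrier for this step. The blind forecast of 26.0 kcal/mol for the barrier ended up 1.3 kcal/mol too high. For the step as a whole, the computed energies give a -4.6 kcal/mol reaction energy from start to end of the path. The barrier is counted from a single arrangement and conformer of the partners, and a lower one may exist.

The charges and the Wiberg bond orders are those of GFN2-xTB. How far have the bonds changed at the saddle point? The new bonds stand at a C2-C4 bond order of 0.40 at the saddle and a C8-C5 bond order of 0.36. The alkene bond has a C8-C2 bond order of 1.38. Around the furan ring the computed structure has a C4-C3 bond order of 1.29, a C3-C6 bond order of 1.57 and a C6-C5 bond order of 1.29. On charge, the substrate has taken up electron density at the transition state, and the furan has given up electron density at the saddle point.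

What are the lengths of the new bonds? The product has C2-C4 of length 1.57 Å at the path's product end and a C8-C5 distance of 1.57 Å at the path's product end. The saddle point shows C2-C4 measuring 2.05 Å. The guess of 2.40 Å for C2-C4 was 0.35 Å too long. The other new bond shows C8-C5 at 2.14 Å at the saddle point. The forecast of 2.08 Å for C8-C5 turned out 0.06 Å too short. The carbonyl group on the alkene lies under the diene (endo), and the other approach is not told here.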